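`N#Cc1ccc([C@@:2]2(c3ccccc3)[CH2:5][C:1](=O)[O:9]2)cc1`

A: Look at C2 in the drawn lactone. It carries a phenyl ring and a cyano-substituted phenyl ring, and it is also bonded to O9 and C5. C5 is a methylene group between C2 and the carbonyl carbon C1, and C1 is bonded to O9 as well.

B: So C2, C5, C1 and O9 make a four-membered ring. What becomes of it?

A: The step as drawn is `N#Cc1ccc([C@@:2]2(c3ccccc3)[CH2:5][C:1](=O)[O:9]2)cc1>>N#Cc1ccc([C:2](c2ccccc2)=[O:9])cc1.O=[C:1]=[CH2:5]`.

B: Then C5-C2 breaks and O9-C1 breaks. C2-O9 rises to a double bond, and C5-C1 rises to a double bond.

A: The step drawn here, read from left to right, is a [2+2] cycloreversion of a beta-lactone to a ketene and a carbonyl compound.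

B: Where do the structures come from?

A: The saddle point and the minima on both sides were optimised at B3LYP-D3(BJ)/def2-SVP. Every other level is a single point on those structures.

B: Two questions are open, then. How high is this saddle point, and how far does that number differ from level to level?

A: Let me fix the convention: energies are given in electronic energy at B3LYP-D3(BJ)/def2-SVP in the gas phase, unless something else is named, and a barrier is counted from the reactant at its lowest located minimum.

B: Take the shifts one level at a time. Start with the level that differs in its basis set alone.

A: In the calculation, going from B3LYP-D3(BJ)/def2-SVP to B3LYP-D3(BJ)/6-31G(d)//B3LYP-D3(BJ)/def2-SVP, in electronic energy in the gas phase, moves the barrier, counted from the reactant at its lowest located minimum, by 0.3 kcal/mol, which counts as about the same.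

B: Next is the level with the same basis set and another functional.

A: For this saddle point, going from B3LYP-D3(BJ)/def2-SVP to PBE0-D3(BJ)/def2-SVP//B3LYP-D3(BJ)/def2-SVP, in electronic energy in the gas phase, raises the barrier, counted from the reactant at its lowest located minimum, by 6.0 kcal/mol.

B: And the level that differs in functional and basis set alike?

A: On the computed structures, going from B3LYP-D3(BJ)/def2-SVP to ωB97X-D/def2-TZVP//B3LYP-D3(BJ)/def2-SVP, in electronic energy in the gas phase, raises the barrier, counted from the reactant at its lowest located minimum, by 9.5 kcal/mol.

B: Now the barriers themselves, in that order.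

A: On the geometries optimised at B3LYP-D3(BJ)/def2-SVP, the saddle point's and those of the minima on both sides, the barrier in electronic energy above the reactant at its lowest located minimum in the gas phase comes to 42.2 kcal/mol at B3LYP-D3(BJ)/def2-SVP, 41.9 kcal/mol at B3LYP-D3(BJ)/6-31G(d), 48.2 kcal/mol at PBE0-D3(BJ)/def2-SVP and 51.6 kcal/mol at ωB97X-D/def2-TZVP.

B: What separates the lactone from the two molecules it leaves behind, the diaryl ketone and the ketene?

A: The calculation starts from a 24.2 kcal/mol reaction energy in electronic energy between the separate, relaxed molecules of the two sides at B3LYP-D3(BJ)/def2-SVP in the gas phase. The next level in our order brings a 24.9 kcal/mol reaction energy in electronic energy between the separate, relaxed molecules of the two sides at B3LYP-D3(BJ)/6-31G(d)//B3LYP-D3(BJ)/def2-SVP in the gas phase. After it comes a 32.4 kcal/mol reaction energy in electronic energy between the separate, relaxed molecules of the two sides at PBE0-D3(BJ)/def2-SVP//B3LYP-D3(BJ)/def2-SVP in the gas phase. The final entry is a 24.6 kcal/mol reaction energy in electronic energy between the separate, relaxed molecules of the two sides at ωB97X-D/def2-TZVP//B3LYP-D3(BJ)/def2-SVP in the gas phase.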